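Question: for `C[CH:7]=O.C/N=C\[OH:6]>>C/N=C\[O:6][C:7](C)=O.[H][H]`, follow the reacting atoms along the computed path and say where the transition state lies, in what order the bonds change, and what the barrier is.

Four bonds are involved. C7-H7 breaks and O6-H6 breaks; H6-H7 forms and O6-C7 forms. The partners are the aldehyde `C[CH:7]=O` and the hydroxy compound `C/N=C\[OH:6]`. C7 is the carbonyl carbon of the aldehyde and carries H7 and a methyl group. O6 is the hydroxyl oxygen of the other partner and carries H6; on its other side it is bound to the carbon of the carbon-nitrogen double bond. The products are the ester `C/N=C\[O:6][C:7](C)=O` and dihydrogen, `[H][H]`. The reacting atoms H7, C7, O6 and H6 close a ring of four atoms at the transition state: each hydrogen leaves its heavy atom for the other hydrogen, and the two heavy atoms join.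

Three things are open. Where on the path does the energy reach its top? Do the four bonds change at once, or do some change ahead of others? How high is the barrier?

Two conventions are needed. For the bonds, by bond order is meant the Wiberg bond order in the IAO basis, by charge the IAO charge. For the energies, unless something else is named, an energy here is an electronic energy at B3LYP-D3(BJ)/def2-SVP in the gas phase, and a barrier is counted from the complex of the two partners.

Does the path hold any resting place between the two ends? In the calculation, the path runs in one stage. As for the location of the top, the transition state comes at 40% of the stretch of the path in which the bonds change.

At that place all four members of the ring deserve a look: the distance between the two hydrogens, the distance of each hydrogen to the atom it is leaving, and the gap between O6 and C7. The optimised saddle point is the point where at 40% of the stretch of the path in which the bonds change the electronic energy at B3LYP-D3(BJ)/def2-SVP in the gas phase is 59.9 kcal/mol above the complex of the two partners, with H6-H7 at 0.96 Å (bond order 0.42), O6-C7 at 1.88 Å (0.40), C7-H7 at 1.55 Å (0.33), O6-H6 at 1.33 Å (0.31).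

How do the two breaking bonds stand to each other, and how do they stand to the new carbon-oxygen bond? For the pair that breaks, along the path C7-H7 and O6-H6 change together. Set against the heavy-atom bond, along the path C7-H7 changes before O6-C7, and along the path O6-H6 changes before O6-C7.

What remains to be looked at near the product end is the dihydrogen molecule, its distance from C7 and O6, and the length of the ester bond. There, at 96% of the stretch of the path in which the bonds change the electronic energy at B3LYP-D3(BJ)/def2-SVP in the gas phase is 14.1 kcal/mol above the complex of the two partners, with H6-H7 at 0.76 Å (bond order 0.96), O6-C7 at 1.56 Å (0.83), C7-H7 at 2.44 Å (0.01), O6-H6 at 2.14 Å (0.01).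

Now the height. The climb to the saddle point is a barrier in electronic energy above the complex of the two partners at B3LYP-D3(BJ)/def2-SVP in the gas phase that comes to 59.9 kcal/mol. A single-point energy on the same geometries yields a barrier in electronic energy above the complex of the two partners at ωB97M-V/def2-TZVP//B3LYP-D3(BJ)/def2-SVP in the gas phase that comes to 65.8 kcal/mol.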